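In `c1ccc(O[C@H:2]([O:5][CH:1]=[CH2:4])[CH:6]=[CH2:8])cc1` the carbon C2 bears two oxygen atoms: O5, which leads on to the vinyl group C1 and C4, and the oxygen of a phenoxy group. C2 also carries the vinyl group made of C6 and C8. The chain O5, C1, C4 and the chain C2, C6, C8 can meet at their free methylene ends. In the step to `c1ccc(O/[CH:2]=[CH:6]/[CH2:8][CH2:4][CH:1]=[O:5])cc1`, C4-C8 forms and O5-C2 breaks. C1-O5 rises to a double bond, which makes C1 an aldehyde carbon, and C2-C6 rises to a double bond next to the phenoxy oxygen. C4-C1 drops to a single bond, and C6-C8 drops to a single bond. At the transition state the reacting atoms form a ring of six atoms in the boat shape.

The forecaster reasoned that positive character would build on C2 as its bond to O5 stretches. It reasoned that the remaining phenoxy oxygen could donate into this carbon and should ease the climb. The boat shape was expected to suffer eclipsing across the forming and the breaking bond, which should add to the barrier again. For the reaction energy, the forecaster thought that turning an enol ether into an aldehyde would supply the main gain. It reasoned that two oxygens on one carbon should stabilise the reactant, so the release should come out reduced.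

A convention is needed at this point: energies are given in electronic energy at ωB97M-V/def2-TZVP//B3LYP-D3(BJ)/def2-SVP in the gas phase, unless something else is named, and a barrier is counted from the reactant at its lowest located minimum. For the energy between the two sides, the blind forecast of -16.0 kcal/mol for the reaction energy in electronic energy between the separate, relaxed molecules of the two sides at ωB97M-V/def2-TZVP//B3LYP-D3(BJ)/def2-SVP in the gas phase lies 1.3 kcal/mol under the calculated value and counts as a hit. The saddle point stands as a 34.3 kcal/mol barrier in electronic energy above the reactant at its lowest located minimum at ωB97M-V/def2-TZVP//B3LYP-D3(BJ)/def2-SVP in the gas phase. The blind forecast of 28.0 kcal/mol for the barrier in electronic energy above the reactant at its lowest located minimum at ωB97M-V/def2-TZVP//B3LYP-D3(BJ)/def2-SVP in the gas phase lies 6.3 kcal/mol under the calculated value.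

The same saddle point can be quoted in further kinds of energy. As the opening correction, going from electronic energy to electronic energy with zero-point energy at B3LYP-D3(BJ)/def2-SVP in the gas phase lowers the barrier, counted from the reactant at its lowest located minimum, by 1.6 kcal/mol. For the thermal step, going from electronic energy to enthalpy at B3LYP-D3(BJ)/def2-SVP in the gas phase lowers the barrier, counted from the reactant at its lowest located minimum, by 1.8 kcal/mol. With the harmonic treatment of all vibrations the calculation arrives at a 33.2 kcal/mol barrier in free energy (harmonic, 1 atm) above the reactant at its lowest located minimum at ωB97M-V/def2-TZVP//B3LYP-D3(BJ)/def2-SVP in the gas phase. Treating the low modes separately leads to a 33.0 kcal/mol barrier in free energy (low modes after Grimme, 1 atm) above the reactant at its lowest located minimum at ωB97M-V/def2-TZVP//B3LYP-D3(BJ)/def2-SVP in the gas phase. The standard state of a free energy names the reference concentration or pressure at which each species is counted, and for dissolved species the customary choice is a molar concentration in place of an atmosphere of ideal gas. With that choice of reference the step has a 33.2 kcal/mol barrier in free energy (harmonic, 1 M) above the reactant at its lowest located minimum at ωB97M-V/def2-TZVP//B3LYP-D3(BJ)/def2-SVP in the gas phase.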